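Which bonds have to be made and broken in `COC(=O)Oc1cccc[c:3]1[N+:6]#[C-:7]>>COC(=O)Oc1cccc[c:3]1[C:7]#[N:6]`? C3-N6 breaks and C3-C7 forms. Read the two sides and you see that the ring carbon C3 starts out bonded to N6 and ends up bonded to C7, while N6 and C7 stay joined to each other. The methyl carbonate group on the neighbouring ring carbon stands unchanged on both sides. As drawn, from left to right, this step is a rearrangement of an isocyanide to a nitrile.

Where do the geometries come from? The saddle point and the minima on both sides were optimised at B3LYP-D3(BJ)/def2-SVP, and every other level you meet today is a single point on those geometries. So you have two open questions. How high is the barrier at each level, and how far does the number differ from one level to another?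

You need one convention before any number: unless something else is named, an energy here is an electronic energy at B3LYP-D3(BJ)/def2-SVP in the gas phase, and a barrier is counted from the reactant at its lowest located minimum.

Take the shifts, one level at a time. Start with the level that changes the basis set alone: set against B3LYP-D3(BJ)/def2-SVP, B3LYP-D3(BJ)/6-31G(d)//B3LYP-D3(BJ)/def2-SVP lowers the barrier, counted from the reactant at its lowest located minimum, by 2.8 kcal/mol, both in electronic energy in the gas phase. The next level keeps that basis set and brings in another functional: set against B3LYP-D3(BJ)/def2-SVP, M06-2X/6-31G(d)//B3LYP-D3(BJ)/def2-SVP lowers the barrier, counted from the reactant at its lowest located minimum, by 3.6 kcal/mol, both in electronic energy in the gas phase. Now take a third functional, on the basis set of the geometry's own level: set against B3LYP-D3(BJ)/def2-SVP, ωB97X-D/def2-SVP//B3LYP-D3(BJ)/def2-SVP moves the barrier, counted from the reactant at its lowest located minimum, by 0.1 kcal/mol, which counts as about the same, both in electronic energy in the gas phase. Keep that functional and change the basis set: set against B3LYP-D3(BJ)/def2-SVP, ωB97X-D/def2-TZVP//B3LYP-D3(BJ)/def2-SVP lowers the barrier, counted from the reactant at its lowest located minimum, by 2.8 kcal/mol, both in electronic energy in the gas phase. Finally, a fourth functional on that basis set: set against B3LYP-D3(BJ)/def2-SVP, ωB97M-V/def2-TZVP//B3LYP-D3(BJ)/def2-SVP lowers the barrier, counted from the reactant at its lowest located minimum, by 4.3 kcal/mol, both in electronic energy in the gas phase.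

And the barriers themselves, in the same order? Your reference is a barrier of 42.3 kcal/mol in electronic energy above the reactant at its lowest located minimum at B3LYP-D3(BJ)/def2-SVP in the gas phase. The first single point yields a barrier of 39.5 kcal/mol in electronic energy above the reactant at its lowest located minimum at B3LYP-D3(BJ)/6-31G(d)//B3LYP-D3(BJ)/def2-SVP in the gas phase. The second yields a barrier of 38.7 kcal/mol in electronic energy above the reactant at its lowest located minimum at M06-2X/6-31G(d)//B3LYP-D3(BJ)/def2-SVP in the gas phase. With the third you have a barrier of 42.2 kcal/mol in electronic energy above the reactant at its lowest located minimum at ωB97X-D/def2-SVP//B3LYP-D3(BJ)/def2-SVP in the gas phase. The fourth brings a barrier of 39.5 kcal/mol in electronic energy above the reactant at its lowest located minimum at ωB97X-D/def2-TZVP//B3LYP-D3(BJ)/def2-SVP in the gas phase. The fifth yields a barrier of 38.0 kcal/mol in electronic energy above the reactant at its lowest located minimum at ωB97M-V/def2-TZVP//B3LYP-D3(BJ)/def2-SVP in the gas phase.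

What about the step as a whole, from one side of the arrow to the other? Keep the same order of levels. You begin with a -19.6 kcal/mol reaction energy in electronic energy between the separate, relaxed molecules of the two sides at B3LYP-D3(BJ)/def2-SVP in the gas phase. Then you read a -21.6 kcal/mol reaction energy in electronic energy between the separate, relaxed molecules of the two sides at B3LYP-D3(BJ)/6-31G(d)//B3LYP-D3(BJ)/def2-SVP in the gas phase. The calculation continues with a -20.0 kcal/mol reaction energy in electronic energy between the separate, relaxed molecules of the two sides at M06-2X/6-31G(d)//B3LYP-D3(BJ)/def2-SVP in the gas phase. Third among the single points stands a -19.3 kcal/mol reaction energy in electronic energy between the separate, relaxed molecules of the two sides at ωB97X-D/def2-SVP//B3LYP-D3(BJ)/def2-SVP in the gas phase. Fourth stands a -20.7 kcal/mol reaction energy in electronic energy between the separate, relaxed molecules of the two sides at ωB97X-D/def2-TZVP//B3LYP-D3(BJ)/def2-SVP in the gas phase. Fifth, you have a -20.1 kcal/mol reaction energy in electronic energy between the separate, relaxed molecules of the two sides at ωB97M-V/def2-TZVP//B3LYP-D3(BJ)/def2-SVP in the gas phase.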